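`CC(C)(C)/[C:6](C)=[S+:2]/[O-:7].CC(=O)[C:5]#[CH:9]`

The bonds that have to be made are C6-C9 and O7-C5, and you can read them straight off the reaction: `CC(C)(C)/[C:6](C)=[S+:2]/[O-:7].CC(=O)[C:5]#[CH:9]>>CC(=O)[C:5]1=[CH:9][C@@:6](C)(C(C)(C)C)[S:2][O:7]1`. As drawn, from left to right, this step is a 1,3-dipolar cycloaddition of a sulfine (a thiocarbonyl oxide) to an alkyne.

What are you looking at on the left? The sulfine is `CC(C)(C)/[C:6](C)=[S+:2]/[O-:7]`. C6 is doubly bonded to S2, S2 carries a formal positive charge, and O7, singly bonded to S2, carries a formal negative charge. So the three atoms C6, S2 and O7 make up the chain that the alkyne has to bridge. What sits on C6? Two carbon groups: a methyl group and a tert-butyl group. S2 and O7 bear no further groups.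

The partner is `CC(=O)[C:5]#[CH:9]`. C5 and C9 are joined by the triple bond. C9 is the terminal carbon and carries one hydrogen. C5 carries an acetyl group, so a ketone carbonyl stands directly next to the reacting atom C5.

Now turn to the right-hand side: `CC(=O)[C:5]1=[CH:9][C@@:6](C)(C(C)(C)C)[S:2][O:7]1`. Follow the ring round for yourself: C5, C9, C6, S2, O7, and back to C5. That is a five-membered ring, closed by the two new bonds. C6-C9 forms between the sulfine carbon and the terminal alkyne carbon. O7-C5 forms between the sulfine oxygen and the alkyne carbon that bears the acetyl group.

Does any bond break outright? None does. C6-S2 drops to a single bond. C9-C5 drops to a double bond, which stays in the ring with the acetyl group on C5 and the hydrogen on C9. S2-O7 is drawn as a single bond on both sides of the arrow, and the formal charges on S2 and O7 are gone from the product.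

What does C6 carry now? It has four different neighbours: the methyl group, the tert-butyl group, S2 and C9. It is a stereocentre, drawn with one definite configuration.

And the point of highest energy between the two ends? At the saddle point the reacting atoms C5, C9, C6, S2 and O7 form a ring of five atoms. How far along the path does that point lie?

A bond's progress is the share made of its change in Wiberg bond order from end to end of the path; the energies, electronic, in the gas phase, at B3LYP-D3(BJ)/def2-SVP, count from the complex of the two partners. This step's barrier is 21.1 kcal/mol and its reaction energy -53.7 kcal/mol. At the saddle point C6-C9 measures 2.11 Å (bond order 0.41) and O7-C5 measures 2.32 Å (bond order 0.22). 30%: so far, on the mean, the two forming bonds have come at the saddle point; over 405 steps of the class, computed alike, the median is 30%, and the middle eight tenths run from 28% to 31%: this step lies at that median. These steps split at their median reaction energy, -57.5 kcal/mol: the more downhill half has its saddle points at a median of 29%, the other half at 30%: within a point of each other: in this class the two halves do not part; this step is of the less downhill half. Its class beside two others computed alike, in the order of their median reaction energies; each gives that median and the median of how far the bonds have come at the saddle points: this step's own class, 405 steps: -57.5 kcal/mol, 30%; 209 steps of the kind a four-electron ring opening of a 2H-oxete: -27.6 kcal/mol, 48%; 46 steps of the kind a 1,3-shift of a silyl group from nitrogen to oxygen: +9.2 kcal/mol, 51%. Eight of ten or more of the steps of this step's class keep within 2 points of its median; allow for as much on a next step of the class. A basis as small as def2-SVP describes oxidised sulfur poorly. On the same geometries the more reliable ωB97M-V/def2-TZVP gives this step a barrier of 27.8 kcal/mol and a reaction energy of -45.8 kcal/mol. At ωB97M-V/def2-TZVP the median reaction energy for this step's class would be about -50 kcal/mol in place of -57.5 kcal/mol.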